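Reading the reaction from left to right, `C[N+:6]([C-:1](c1cccc(F)c1)[CH:9]=[CH2:2])=[CH2:5]>>C[N:6]1[C:1](c2cccc(F)c2)=[CH:9][CH2:2][CH2:5]1`, C1 carries a fluorophenyl ring, with the fluorine meta to the ring carbon joined to C1, and a vinyl group, whose inner carbon is C9 and whose outer methylene end is C2; the third neighbour of C1 is the nitrogen N6. As drawn, from left to right, this step is a 1,5-electrocyclisation of a C-vinyl azomethine ylide.

N6 carries a methyl group and is double-bonded to C5, a methylene carbon with nothing else on it. As drawn, N6 bears the formal positive charge and C1 the formal negative charge. C1 has no hydrogen, C9 has one, and C2 and C5 have two each. The fluorine and N6 are the only atoms in the molecule other than carbon and hydrogen. The two methylene carbons, C2 and C5, stand at opposite ends of the open chain C5, N6, C1, C9, C2, a chain of five atoms. The new C5-C2 bond joins those ends. One bond forms in this step and none breaks. The C1-C9 bond rises to a double bond. The N6-C5 bond drops to a single bond, and the C9-C2 bond drops to a single bond as well. Reactant and product are isomers, and every hydrogen stays on the carbon that bears it in the reactant. The product is a neutral five-membered ring holding N6 and four carbons, with the methyl group on N6 and the fluorophenyl ring on the alkene carbon C1.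

On geometries from B3LYP-D3(BJ)/def2-SVP throughout: electronic energies in the gas phase, with barriers from the reactant at its lowest located minimum. From B3LYP-D3(BJ)/def2-SVP to ωB97M-V/def2-TZVP this step's barrier goes from 10.7 kcal/mol to 9.0 kcal/mol: by -1.7 kcal/mol. In its class, 93 steps computed alike, the same change comes to -1.6 kcal/mol in the median and to between -1.9 kcal/mol and -0.6 kcal/mol in eight of ten: this step lies inside that span. For a next step of this class computed alike: add the class's median to the barrier at B3LYP-D3(BJ)/def2-SVP and allow for 1.0 kcal/mol: in eight of ten or more of these steps the sum lay that near the barrier at ωB97M-V/def2-TZVP. For this step the sum is 9.1 kcal/mol and the barrier at ωB97M-V/def2-TZVP 9.0 kcal/mol: 0.1 kcal/mol apart, within the allowance; with nothing added the two barriers lie 1.7 kcal/mol apart; this step is one of the 93 steps counted.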